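`Clc1ccccc1[C@@:10]12[CH:11]=[CH:5][C@@H:3]([CH:7]=[CH:4]1)[CH2:2][CH2:8]2`

The bonds to account for are C10-C8 and C3-C2, in the step `Clc1ccccc1[C@@:10]12[CH:11]=[CH:5][C@@H:3]([CH:7]=[CH:4]1)[CH2:2][CH2:8]2>>Clc1ccccc1-[c:10]1[cH:11][cH:5][cH:3][cH:7][cH:4]1.[CH2:2]=[CH2:8]`. The step drawn here, read from left to right, is a retro-Diels-Alder loss of an alkene from a bicyclooctadiene to an arene. On the left stands one molecule, built on a bicyclic skeleton of eight carbons. Its two bridgehead carbons are C10 and C3, and three bridges run between them: C11 and C5, joined by a double bond; C4 and C7, joined by a double bond; and C8 and C2, two methylene carbons joined by a single bond. C10 is a quaternary carbon that carries a chlorophenyl group, with the chlorine ortho to the bond from that group to C10. C3 carries one hydrogen. Both bridgehead carbons are drawn as stereocentres in the reactant, and neither bears a stereo mark on the right. On the right stand two molecules. One is ethene, made of C2 and C8 with two hydrogens on each, and C2-C8 rises to a double bond. The other is a biaryl, in which C10, C11, C5, C3, C7 and C4 make up a benzene ring that bears the chlorophenyl group at C10. C10-C8 and C3-C2 are gone on the product side, and no pair of atoms that stood apart in the reactant is bonded there. C11-C5 and C7-C4, drawn double on the left, and C10-C11, C10-C4, C5-C3 and C3-C7, drawn single on the left, are all bonds of the benzene ring on the right. A single level serves throughout, B3LYP-D3(BJ)/def2-SVP in the gas phase, for geometries and harmonic frequencies too; the class is one in which one molecule becomes two; both reaction energies are differences between the separate, relaxed molecules of the two sides, product side less reactant side; free energies are for ideal gases at 298.15 K, each species at 1 atm. The correction of this step is -16.9 kcal/mol: its reaction energy is -6.0 kcal/mol in electronic energy and -22.9 kcal/mol in free energy. The entropy term alone comes to -14.3 kcal/mol: two molecules move and turn freely where one did, and what was vibration is now free motion; beside the entropy term stands -2.6 kcal/mol of zero-point energy and thermal enthalpy. Over all 8,144 computed steps in which one molecule becomes two, whatever their class, none larger than 24 non-hydrogen atoms, the corrections centre on a median of -15.1 kcal/mol, with four in five between -17.1 kcal/mol and -13.3 kcal/mol; for a step whose class is not counted, that gives: electronic reaction energy less 15.1 kcal/mol, margin 2.0 kcal/mol. That margin comes from the steps counted, most of which lose a small molecule, and does not hold for every class: many steps that split a molecule take off about 18 kcal/mol. Narrowed to this class (149 counted steps) the median correction is -16.5 kcal/mol and four in five fall between -17.0 kcal/mol and -15.8 kcal/mol; the step told here stands inside that range. With the class known, take 16.5 kcal/mol off a further step's electronic reaction energy to get the one in free energy, with a margin of 0.7 kcal/mol, as far as that range reaches from the median; the two margins come from how far the corrections scatter; the error of the level itself is in neither. This step by the coarser rule: -21.1 kcal/mol, against -22.9 kcal/mol from the calculation, a gap of 1.8 kcal/mol, inside that rule's margin of 2.0 kcal/mol. With the class's median instead, -6.0 kcal/mol less 16.5 kcal/mol makes -22.5 kcal/mol, 0.4 kcal/mol away from the computed -22.9 kcal/mol, inside the class's margin of 0.7 kcal/mol; the nearer estimate is the class's.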